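In `F/[CH:9]=[CH:8]/[CH:7]=[CH2:4].c1coc([CH:1]=[O:3])n1>>F[C@@H:9]1[CH:8]=[CH:7][CH2:4][C@@H:1](c2ncco2)[O:3]1`, a fluorine sits on C9 at one end of the diene, while C4 at the other end is a bare methylene end. An oxazole ring sits on C1, the carbon of the aldehyde group whose oxygen is O3. C4-C1 and C9-O3 are the new bonds, and they close a six-membered ring in which O3 stands next to the fluorine-bearing C9. In the drawn product, C1-O3, C4-C7 and C8-C9 drop to single bonds and C7-C8 rises to a double bond.

As drawn, from left to right, this step is a hetero-Diels-Alder reaction of a diene with a heterodienophile.

What could be guessed from these groups alone? The forecaster reasoned that the fluorine on C9 would polarise the diene and leave C4 as the more nucleophilic end. It thought the oxazole ring would make the carbonyl a somewhat better partner than a simple alkyl aldehyde. It also expected a carbonyl to be a much poorer partner than an activated alkene. The forecaster reasoned that turning a carbon-carbon pi bond and a carbon-oxygen pi bond into two single bonds should release energy. It expected less release than with an all-carbon partner because the carbonyl pi bond would be strong. It also expected extra stabilisation from the fluorine on C9 beside the ring oxygen.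

What must be fixed before a barrier means anything? What follows is electronic energy at ωB97M-V/def2-TZVP on geometries from B3LYP-D3(BJ)/def2-SVP in the gas phase, with each barrier counted from the separated molecules, wherever nothing else is named. This step's numbers are for its exo transition state, which lies above the endo one. How high is the saddle point, then? The calculation arrives at a barrier of 20.5 kcal/mol above the separated molecules, in electronic energy at ωB97M-V/def2-TZVP//B3LYP-D3(BJ)/def2-SVP in the gas phase. The blind forecast of 27.0 kcal/mol for the barrier in electronic energy above the separated molecules at ωB97M-V/def2-TZVP//B3LYP-D3(BJ)/def2-SVP in the gas phase turned out 6.5 kcal/mol too high.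

Does that figure stay put once the molecules vibrate? Vibration enters as a barrier of 22.4 kcal/mol above the separated molecules, in electronic energy with zero-point energy at ωB97M-V/def2-TZVP//B3LYP-D3(BJ)/def2-SVP in the gas phase. Thermal terms come next, with a barrier of 21.5 kcal/mol above the separated molecules, in enthalpy at ωB97M-V/def2-TZVP//B3LYP-D3(BJ)/def2-SVP in the gas phase. The question that needs the closest look is free energy, where the saddle point stands at a barrier of 35.4 kcal/mol above the separated molecules, in free energy (harmonic, 1 atm) at ωB97M-V/def2-TZVP//B3LYP-D3(BJ)/def2-SVP in the gas phase.

How much of that depends on how soft vibrations are handled? The treatment of low modes after Grimme gives each vibration an entropy between that of a harmonic oscillator and that of a free rotor, closer to the rotor the softer the vibration, while zero-point energy and enthalpy stay harmonic. That treatment yields a barrier of 36.2 kcal/mol above the separated molecules, in free energy (low modes after Grimme, 1 atm) at ωB97M-V/def2-TZVP//B3LYP-D3(BJ)/def2-SVP in the gas phase. A change of standard state leaves a further value, a barrier of 33.5 kcal/mol above the separated molecules, in free energy (harmonic, 1 M) at ωB97M-V/def2-TZVP//B3LYP-D3(BJ)/def2-SVP in the gas phase.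

And how much hangs on the method, with the structures left untouched? On the geometries optimised at B3LYP-D3(BJ)/def2-SVP, the saddle point's and those of the minima on both sides, the barrier in electronic energy above the separated molecules in the gas phase comes to 15.9 kcal/mol at B3LYP-D3(BJ)/def2-SVP, 15.3 kcal/mol at B3LYP-D3(BJ)/6-31G(d), 16.9 kcal/mol at M06-2X/6-31G(d), 13.8 kcal/mol at PBE0-D3(BJ)/def2-SVP and 20.5 kcal/mol at ωB97M-V/def2-TZVP.

What does a surrounding medium do to the barrier? Going from the gas phase to the SMD (solvation model based on density) continuum model of acetonitrile at B3LYP-D3(BJ)/def2-SVP, in electronic energy, moves the barrier, counted from the separated molecules, by 0.4 kcal/mol: the two values count as about the same.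

Where does the step lead? The path closes with a -34.8 kcal/mol reaction energy between the minima at the two ends of the path, in electronic energy at ωB97M-V/def2-TZVP//B3LYP-D3(BJ)/def2-SVP in the gas phase. The blind forecast of -20.0 kcal/mol for the reaction energy in electronic energy between the separate, relaxed molecules of the two sides at ωB97M-V/def2-TZVP//B3LYP-D3(BJ)/def2-SVP in the gas phase turned out 17.1 kcal/mol too high.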